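Here is the step on the board, and I want you to read it with me: `c1ccc(C/[C:3](=[O+:2]/[O-:4])[CH2:6]c2ccccn2)nc1>>c1ccc(C/[C:3]([O:2][OH:4])=[CH:6]/c2ccccn2)nc1`. What sits on the reacting atoms? On the left, C3 carries two pyridylmethyl groups, each of them a methylene joined to a pyridine ring at the ring carbon beside the nitrogen. Each ring has six atoms, one of them that nitrogen. C6 is the methylene of one of these groups, and H6 is one of its two hydrogens. C3 also bears O2, and O2 bears O4, with a formal positive charge on O2 and a formal negative charge on O4, while the molecule as a whole is neutral.

As drawn, from left to right, this step is a 1,4-shift of a hydrogen from the syn alkyl group of a carbonyl oxide to its end oxygen.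

Which bond is new on the right? H6-O4 forms. Which one is gone? H6-C6 breaks, as H6 passes from C6 to O4, and the atoms that stand between those two are C3 and O2. What happens to the bonds along that chain? C6-C3 rises to a double bond, and C3-O2 drops to a single bond. Now look at the oxygens: the formal charges on O2 and O4 are gone from the drawing. What molecule do you have on the right, then? It is a neutral vinyl hydroperoxide, with O4 as the hydroxyl end of the hydroperoxide group on C3. C6 is now an alkene carbon, and it bears one hydrogen and a pyridine ring.

The comparison is of electronic energies in the gas phase; by reaction energy is meant the difference between the reactant and the product, each at its lowest located minimum; the geometries come from B3LYP-D3(BJ)/def2-SVP and stay the same at both levels. This step's reaction energy is -24.6 kcal/mol at M06-2X/def2-TZVP and -22.1 kcal/mol at ωB97M-V/def2-TZVP; that is a shift of +2.5 kcal/mol. Within the class, over 62 counted steps, the median shift is +1.7 kcal/mol, with eight of ten between +1.3 kcal/mol and +2.2 kcal/mol; among those counted, this step lies over that span. On a further step of the class, its reaction energy at M06-2X/def2-TZVP plus 1.7 kcal/mol stands for the one at ωB97M-V/def2-TZVP, with a margin of 0.5 kcal/mol, as far as that span reaches from the median; the margin is on the shift between the two levels alone, not on how accurate either level is. On this step: -24.6 kcal/mol plus 1.7 kcal/mol gives -22.9 kcal/mol; at ωB97M-V/def2-TZVP the calculation gives -22.1 kcal/mol; the two values lie 0.8 kcal/mol apart, outside the margin.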